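Read from the drawn structures, the reactant `C/[CH:9]=[C:2](O)\[C:6](C)=[CH:3]\N` is an open chain of four reacting carbons, C9, C2, C6 and C3, drawn with two double bonds. The terminal carbon C9 bears a methyl group and a hydrogen. Its neighbour C2 bears a hydroxyl group. C6 bears a methyl group, and the other terminus, C3, bears an amino group and a hydrogen. In the product `C[CH:9]1[C:2](O)=[C:6](C)[CH:3]1N` the two termini are joined, so a ring closes.

The bookkeeping of the step can be taken directly from the two drawings. C3-C9 forms. C2-C9 drops to a single bond, C2-C6 rises to a double bond, and C6-C3 drops to a single bond. At the saddle point the reacting atoms form a ring of four atoms. The saddle point and the minima on both sides of it were optimised at B3LYP-D3(BJ)/def2-SVP in the gas phase, and every other level discussed below is a single point on those geometries.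

Two questions are open for this case. How high is the barrier to ring closure at the level of the geometries, and what do the other levels give for it? By how much does the number move when the level is exchanged? As to conventions, barriers are counted from the minimum at the reactant end of the path; unless something else is named they are given in electronic energy, in the gas phase, at B3LYP-D3(BJ)/def2-SVP.

For the height of the saddle point, the calculation gives a barrier of 33.8 kcal/mol in electronic energy above the minimum at the reactant end of the path at B3LYP-D3(BJ)/def2-SVP in the gas phase. With the dispersion term left out of the same functional, the calculation gives a barrier of 34.3 kcal/mol in electronic energy above the minimum at the reactant end of the path at B3LYP/def2-SVP//B3LYP-D3(BJ)/def2-SVP in the gas phase. The next functional yields a barrier of 36.8 kcal/mol in electronic energy above the minimum at the reactant end of the path at M06-2X/def2-TZVP//B3LYP-D3(BJ)/def2-SVP in the gas phase. The remaining functional yields a barrier of 35.7 kcal/mol in electronic energy above the minimum at the reactant end of the path at ωB97M-V/def2-TZVP//B3LYP-D3(BJ)/def2-SVP in the gas phase.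

The energy of the ring against the open chain is a separate matter. For it the calculation gives a reaction energy of 8.4 kcal/mol in electronic energy between the minima at the two ends of the path at B3LYP-D3(BJ)/def2-SVP in the gas phase. The single points give a reaction energy of 8.2 kcal/mol in electronic energy between the minima at the two ends of the path at B3LYP/def2-SVP//B3LYP-D3(BJ)/def2-SVP in the gas phase, then a reaction energy of 7.5 kcal/mol in electronic energy between the minima at the two ends of the path at M06-2X/def2-TZVP//B3LYP-D3(BJ)/def2-SVP in the gas phase. Finally the calculation gives a reaction energy of 5.6 kcal/mol in electronic energy between the minima at the two ends of the path at ωB97M-V/def2-TZVP//B3LYP-D3(BJ)/def2-SVP in the gas phase.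

The shifts of the barrier against the geometries' own level come next, in the same order of levels. According to the calculation, going from B3LYP-D3(BJ)/def2-SVP to B3LYP/def2-SVP//B3LYP-D3(BJ)/def2-SVP, in electronic energy in the gas phase, moves the barrier, counted from the minimum at the reactant end of the path, by 0.5 kcal/mol, which counts as about the same. Going from B3LYP-D3(BJ)/def2-SVP to M06-2X/def2-TZVP//B3LYP-D3(BJ)/def2-SVP, in electronic energy in the gas phase, raises the barrier, counted from the minimum at the reactant end of the path, by 3.0 kcal/mol. Going from B3LYP-D3(BJ)/def2-SVP to ωB97M-V/def2-TZVP//B3LYP-D3(BJ)/def2-SVP, in electronic energy in the gas phase, raises the barrier, counted from the minimum at the reactant end of the path, by 1.8 kcal/mol.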